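`CC[N+:1](=[CH2:3])[O-:5].O=C1OC[CH:6]=[CH:9]1>>CC[N:1]1[CH2:3][C@@H:9]2C(=O)OC[C@@H:6]2[O:5]1`

`C1CC1[N+:1](=[CH2:3])[O-:5].O=C1OC[CH:6]=[CH:9]1>>O=C1OC[C@@H:6]2[O:5][N:1](C3CC3)[CH2:3][C@H:9]12`

As drawn, from left to right, either reaction is a 1,3-dipolar cycloaddition of a nitrone to an alkene.

Both reactions use the same alkene, a five-membered unsaturated lactone whose ring holds the double bond C9-C6; C9 is bonded to the carbonyl carbon, and C6 to the ring methylene next to the ring oxygen. The other molecule in each reaction is a nitrone: the methylene carbon C3 is double-bonded to N1, which bears a formal positive charge, and N1 is also bonded to O5, which bears a formal negative charge. In the ethyl member and the cyclopropyl member alike, two bonds form, C3-C9 and O5-C6. C3-N1 drops to a single bond, and C9-C6 drops to a single bond. The lactone carbonyl group and the ring oxygen form no new bond. The one group changed is the substituent on N1: an ethyl group in the ethyl member, and in the cyclopropyl member a three-membered carbon ring attached through one ring carbon. This group sits directly on N1, the middle atom of the chain C3, N1, O5; N1 forms no new bond and is bonded to C3 and O5, which each form one. Each product is neutral and bicyclic: a new five-membered isoxazolidine ring of N1, C3, C9, C6 and O5 shares C9-C6 with the lactone ring, and N1 keeps its ethyl or cyclopropyl group.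

The level B3LYP-D3(BJ)/def2-SVP and the gas phase apply to every barrier here; no lower barrier is named where the two lie within 1.0 kcal/mol; the geometries come from B3LYP-D3(BJ)/def2-SVP for both kinds of energy, the harmonic frequencies from the same level; both members' barriers are counted from the separated molecules; 298.15 K and 1 atm, ideal gas, are the conditions of the free energies; from two separated molecules a barrier in free energy also counts the free motion that is lost when the two move as one at the saddle point, which the electronic energy leaves out. In electronic energy the barrier is 3.3 kcal/mol for the ethyl member and 6.3 kcal/mol for the cyclopropyl member; between the two lies a gap of 3.0 kcal/mol, the ethyl member being the lower. In free energy one finds a barrier of 17.6 kcal/mol for the ethyl member and of 20.6 kcal/mol for the cyclopropyl member, a gap of 3.0 kcal/mol with the ethyl member as the lower. The change from electronic energy to free energy moves the ethyl member's barrier by +14.3 kcal/mol and the cyclopropyl member's by +14.3 kcal/mol; the gap, the cyclopropyl member's barrier less the ethyl member's, stays at +3.0 kcal/mol: unchanged to the tenth. Over 348 counted pairs, made of 443 reactions of this class, a single barrier moves by a median of 14.6 kcal/mol, the gap of a pair by a median of 0.5 kcal/mol, signs left aside; eight of ten gaps stay within 0.9 kcal/mol; of the 252 pairs with a called gap in electronic energy the order is the same in free energy for 224, the other way round for none and too close to call for 28; this pair is one of those counted. As for a further pair of this class, the gap in electronic energy carries over to free energy as it is, within 0.9 kcal/mol in eight cases of ten; the barriers themselves move at least twice as far: 14.6 kcal/mol in the median against 0.5 kcal/mol; these numbers are on the change of the kind of energy alone, not on how true the harmonic treatment is. This pair's gap moves by 0.0 kcal/mol, within the allowance of 0.9 kcal/mol; the order of the two holds, with the ethyl member the lower in electronic energy as in free energy.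

How often such an estimate holds was counted on some computed cases of the class; for further cases it may hold less often.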